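`C[c:4]1[n:5][n:11][cH:3][n:1][n:10]1.O=[N+]([O-])[CH:9]=[CH2:7]>>C[C@:4]12[N:5]=[N:11][C@H:3]([N:1]=[N:10]1)[CH2:7][C@@H:9]2[N+](=O)[O-]`

`C[c:4]1[n:5][n:11][cH:3][n:1][n:10]1.C1CC1[CH:9]=[CH2:7]>>C[C@@:4]12[N:5]=[N:11][C@@H:3]([N:1]=[N:10]1)[CH2:7][C@H:9]2C1CC1`

As drawn, from left to right, either reaction is a Diels-Alder reaction of an azine with an alkene or allene.

Same in the nitro member and the cyclopropyl member: the ring partner. It is a six-membered ring of four nitrogens and two carbons, with a methyl group on one carbon and a hydrogen on the other. Labelled, the ring runs C4, N5, N11, C3, N1, N10; C4 has the methyl, C3 the hydrogen, and the two carbons face each other across the ring. The alkene is a vinyl unit in both, C9 joined to the methylene end C7.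

Two bonds form: C4-C9 and C3-C7. Nothing breaks as drawn. C9-C7 drops to a single bond, N5-N11 and N10-N1 each rise to a double bond, and C4-N5, C4-N10, N1-C3 and N11-C3 each drop to a single bond.

The one change is the group on C9. In the nitro member it is a nitro group, attached through its nitrogen; in the cyclopropyl member it is a cyclopropyl ring, attached through one ring carbon. Either way it sits directly on an atom that gains a bond, the new C4-C9.

Each product is a bicycle: C4 and C3 are the bridgeheads, linked by three two-atom bridges, N5-N11, N10-N1 and C9-C7.

Electronic energy and the level B3LYP-D3(BJ)/def2-SVP hold for every barrier here; each structure is the one optimised in the gas phase, and the solvent model is laid on it by a single point; no lower barrier is named where the two lie within 1.0 kcal/mol; both members' barriers are counted from the separated molecules. In the gas phase, the nitro member has a barrier of 10.6 kcal/mol and the cyclopropyl member one of 10.0 kcal/mol; at 0.6 kcal/mol apart the two are too close to call. The nitro member comes to a barrier of 11.0 kcal/mol in a conductor-like polarizable continuum model of acetonitrile, the cyclopropyl member to one of 9.1 kcal/mol: the cyclopropyl member has the lower one, by 1.9 kcal/mol. Set against the gas phase, the conductor-like model of acetonitrile moves the nitro member's barrier by +0.4 kcal/mol and the cyclopropyl member's by -0.9 kcal/mol: the gap (the cyclopropyl member's barrier less the nitro member's) goes from -0.6 kcal/mol to -1.9 kcal/mol and so moves by 1.3 kcal/mol. Taking the counted pairs of the class together, 406 pairs of 314 reactions, a single barrier moves by a median of 1.1 kcal/mol, the gap of a pair by a median of 0.7 kcal/mol, signs left aside; eight of ten gaps keep within 1.4 kcal/mol; among the 254 pairs with a called gap in the gas phase the order is the same in the conductor-like model of acetonitrile for 192, the other way round for 5 and too close to call for 57; the count holds this pair too. For a further pair of this class, the estimate of the gap in the conductor-like model of acetonitrile is the gap in the gas phase, to within 1.4 kcal/mol in eight cases of ten; the barriers themselves move somewhat further: 1.1 kcal/mol in the median against 0.7 kcal/mol, less than twice as far; the 1.4 kcal/mol comes from the spread of the gaps' moves and holds nothing of the error of the continuum model. This pair's own move of the gap, 1.3 kcal/mol, lies within the 1.4 kcal/mol of eight in ten; and an order that cannot be called in the gas phase is called in the conductor-like model of acetonitrile: the lower barrier is the cyclopropyl member's.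

How often such an estimate holds was counted on some computed cases of the class; for further cases it may hold less often.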